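On seeing `C[C:6]1=[C:3](C)[NH:4][CH2:8]O1>>[H]/[N:4]=[C:3](\C)[C:6]1(C)O[CH2:8]1`, the forecaster reasoned that the methylene carbon C8 would move from N4 onto C6. As drawn, the reactant is a five-membered ring of C6, C3, N4, C8 and one oxygen, with a double bond between C6 and C3 and a methyl group on each of these two carbons. N4 carries a hydrogen, and the oxygen links C8 to C6. In the product, C8 is bonded to C6 and to that oxygen; these three atoms form a three-membered ring. C3, now outside that ring, bears a double bond to N4, which keeps its hydrogen. C8-C6 forms, C8-N4 breaks, C6-C3 drops to a single bond and N4-C3 rises to a double bond.

The forecaster pictured a shift of a saturated carbon across the three-atom unit N4-C3-C6. With no acid, base or second molecule to help, C8 would have to pass through a point of partial bonding to both N4 and C6. The forecaster judged such a shift to be awkward in geometry and disfavoured electronically. The product was thought to pay for its three-membered ring, and it would also give up the conjugation of the nitrogen lone pair with the carbon-carbon double bond. The forecaster concluded that the barrier would carry all of these costs. A clearly endothermic step was expected as well, and this should place the transition state late, closer to the product than to the reactant. The forecaster expected C8 and C6 to have drawn in from their separation in the ring. The forecaster expected C8-N4 to have stretched to a length comparable with that of C8-C6. The forecaster pictured C8 bridging both atoms almost evenly, and it expected the new bond to be a little better developed than a central picture would give.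

The calculation allows these bonds to be taken one at a time. In the optimised transition state, the new bond shows a C8-C6 distance of 2.00 Å at the transition state. The forecast of 2.05 Å for C8-C6 came out 0.05 Å too long, which counts as a hit. The path ends with a C8-C6 distance of 1.48 Å at the product end of the path. The bond to nitrogen begins with a C8-N4 distance of 1.45 Å at the reactant end of the path, and the transition state has a C8-N4 distance of 2.53 Å at the transition state. The forecast of 2.10 Å for C8-N4 came out 0.43 Å too short.

The energy of the shift comes next, under one convention: energies are given in electronic energy at ωB97M-V/def2-TZVP//B3LYP-D3(BJ)/def2-SVP in the gas phase, unless something else is named, and a barrier is counted from the minimum at the reactant end of the path. The ring contraction carries a reaction energy in electronic energy between the minima at the two ends of the path at ωB97M-V/def2-TZVP//B3LYP-D3(BJ)/def2-SVP in the gas phase that comes to 11.8 kcal/mol. For the shift of C8 itself, the barrier in electronic energy above the minimum at the reactant end of the path in the gas phase, always with the saddle point and the minima on both sides as optimised at B3LYP-D3(BJ)/def2-SVP, comes to 66.5 kcal/mol at B3LYP-D3(BJ)/def2-SVP, 71.3 kcal/mol at M06-2X/def2-TZVP and 70.8 kcal/mol at ωB97M-V/def2-TZVP. The blind forecast of 58.0 kcal/mol for the barrier in electronic energy above the minimum at the reactant end of the path at ωB97M-V/def2-TZVP//B3LYP-D3(BJ)/def2-SVP in the gas phase came out 12.8 kcal/mol too low.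

A further description of the transition state uses two quantities. Bond orders are Wiberg bond orders in the IAO basis and charges are IAO charges, at B3LYP-D3(BJ)/def2-SVP. The two bonds of the shift stand at a C8-C6 bond order of 0.51 at the transition state and a C8-N4 bond order of 0.19. In the unit that carried the double bond, the calculation has an N4-C3 bond order of 1.73 and a C6-C3 bond order of 1.17. Charges complete the description, with a charge of 0.06 e on C8 at the reactant end of the path beside a charge of -0.03 e on C8 at the transition state. For N4 the pair is a charge of -0.39 e on N4 at the reactant end of the path and a charge of -0.47 e on N4 at the transition state, and for C6 it is a charge of 0.16 e on C6 at the reactant end of the path and a charge of 0.09 e on C6 at the transition state.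

How far have the two bonds come at the transition state? C8-C6 has made 53% of its change in bond order, and C8-N4 has made 84% of its change in bond order. On average the two forming and breaking bonds stand at 68% of their change in bond order. At the transition state, C8-N4 is further along than C8-C6. Along the path C8-N4 changes before C8-C6, and along the path the bonds change in one stage. The calculation assigns a synchronicity of 0.77 at the transition state. On the position of the transition state along the path, the blind forecast that the transition state would be late holds: this is a late transition state.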